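Student: How near can a forecast made from the structures alone come to this transition state?

Tutor: Start with what the forecaster had in front of it: the two reactants, the product, the bonds that change, the level and the medium. It saw no energy, no length and no bond order from the calculation. The step is this: `C[C:2](=[O:7])/[CH:9]=[CH:3]/C(F)(F)F.[CH2:6]=[CH2:5]>>C[C:2]1=[CH:9][C@@H:3](C(F)(F)F)[CH2:6][CH2:5][O:7]1`. The step drawn here, read from left to right, is a hetero-Diels-Alder reaction of a heterodiene with an alkene. Partner A is `C[C:2](=[O:7])/[CH:9]=[CH:3]/C(F)(F)F`, which bears C2, C3, O7 and C9, and partner B is `[CH2:6]=[CH2:5]`, which bears C5 and C6.

Read the structures before anything else. In partner A, C2 carries the methyl group and the carbonyl oxygen O7, C9 joins C2 to C3, and C3 bears the trifluoromethyl group. As drawn, C2-O7 and C3-C9 are double bonds, and C9-C2 is a single bond. Partner B has nothing but its double bond C6-C5 and its hydrogens. Two bonds form, C3-C6 and O7-C5. C2-O7 drops to a single bond, C3-C9 drops to a single bond, and C6-C5 drops to a single bond, while C9-C2 rises to a double bond. The product is a six-membered ring with one oxygen in it.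

Now the forecaster's line of thought. The forecaster reasoned that partner A would take up electrons and partner B would give them. The forecaster judged partner B to be a weak donor, so it expected no easy electronic barrier. The forecaster expected that joining two molecules into one ordered ring would push the free-energy barrier up further through lost entropy. On the lengths, the forecaster reasoned that the trifluoromethyl group would sharpen the electrophilic character of C3. It expected C3-C6 to be the shorter of the two forming contacts at the transition state. It expected O7-C5 to lag at what it mistook for the less polarized end of partner A, though the carbonyl end is in fact the more polarized one. It reasoned that one bond would be partly formed and the other only loosely engaged at that point. The forecaster concluded that the transition state would sit central on the path.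

Now we can turn to the calculation, beginning with energies. What follows is free energy (low modes after Grimme, 1 atm) at ωB97M-V/def2-TZVP on geometries from B3LYP-D3(BJ)/def2-SVP in the gas phase, with each barrier counted from the separated molecules, wherever nothing else is named. The path has a single stage. The step as a whole comes with a -16.8 kcal/mol reaction energy between the separate, relaxed molecules of the two sides, in free energy (low modes after Grimme, 1 atm) at ωB97M-V/def2-TZVP//B3LYP-D3(BJ)/def2-SVP in the gas phase.

Next, what it costs to bring the molecules into shape. Partner A asks for 19.0 kcal/mol of electronic energy to distort partner A into its transition-state shape at B3LYP-D3(BJ)/def2-SVP in the gas phase. Partner B asks for 8.3 kcal/mol of electronic energy to distort partner B into its transition-state shape at B3LYP-D3(BJ)/def2-SVP in the gas phase. Once the two distorted partners meet, the calculation has an electronic interaction energy of -10.1 kcal/mol between the two distorted partners at the transition state at B3LYP-D3(BJ)/def2-SVP in the gas phase. The height of the step then appears as a 17.1 kcal/mol barrier above the separated molecules, in electronic energy at B3LYP-D3(BJ)/def2-SVP in the gas phase. The climb that concerns us stands at a 38.6 kcal/mol barrier above the separated molecules, in free energy (low modes after Grimme, 1 atm) at ωB97M-V/def2-TZVP//B3LYP-D3(BJ)/def2-SVP in the gas phase. The blind forecast of 32.0 kcal/mol for the barrier in free energy (low modes after Grimme, 1 atm) above the separated molecules at ωB97M-V/def2-TZVP//B3LYP-D3(BJ)/def2-SVP in the gas phase came out 6.6 kcal/mol too low.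

Now the geometry, starting from the finished ring, where the optimised structure has a C3-C6 distance of 1.53 Å at the product end of the path and an O7-C5 distance of 1.42 Å. At the transition state itself, the carbon-carbon contact shows a C3-C6 distance of 2.08 Å at the transition state. The forecast of 2.10 Å for C3-C6 came out 0.02 Å too long, which counts as a hit. The carbon-oxygen contact shows an O7-C5 distance of 2.12 Å. The forecast of 2.45 Å for O7-C5 came out 0.33 Å too long.

What remains is how far the bonds have come. By bond order is meant the Wiberg bond order in the IAO basis, by charge the IAO charge, at B3LYP-D3(BJ)/def2-SVP. The two forming bonds show a bond order of 0.44 for C3-C6 at the transition state and a bond order of 0.32 for O7-C5. The bonds inside partner A show a bond order of 1.32 for C9-C2, a bond order of 1.41 for C3-C9 and a bond order of 1.51 for C2-O7. The bond of partner B shows a bond order of 1.49 for C6-C5. C3-C6 stands at 45% of its change in bond order, and O7-C5 stands at 33% of its change in bond order. On average the two forming bonds stand at 39% of their change in bond order. The blind forecast that the transition state would be central does not hold: this is an early transition state.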